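We begin with what the drawing gives us. One partner is `CC[C:5]#[N+:1][CH2-:2]`, with an ethyl group on C5 and a methylene end at C2. The other is `C[C:6](C)=[CH:3]C(=O)C(F)(F)F`, where C6 carries two methyl groups and C3 carries one hydrogen and the trifluoroacetyl group. The reaction we write on the board is `CC[C:5]#[N+:1][CH2-:2].C[C:6](C)=[CH:3]C(=O)C(F)(F)F>>CC[C:5]1=[N:1][CH2:2][C:6](C)(C)[C@@H:3]1C(=O)C(F)(F)F`. Two bonds form, C5-C3 and C2-C6, while C3-C6 drops to a single bond and N1-C5 drops from a triple to a double bond. The product as drawn holds a five-membered ring.

Now we make the one change. The second member has a difluoromethyl group in that position, and its alkene is `C[C:6](C)=[CH:3]C(F)F`. The group that varies sits on C3 itself, an atom that takes on a new bond in this step, and C6 stands next to it.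

What might we look for from the structures alone? The forecaster reasoned that C2 would attack C6 as a strong nucleophile. The forecaster expected the trifluoroacetyl group to turn the alkene into a strong acceptor through conjugation of its carbonyl with the double bond. The difluoromethyl group was thought to act by induction alone, and that alkene should stay an ordinary one. The forecaster concluded that the trifluoroacetyl member would have the lower barrier, and it guessed a figure for the gap.

Unless something else is named, an energy here is an electronic energy at ωB97M-V/def2-TZVP on geometries from B3LYP-D3(BJ)/def2-SVP in the gas phase and a barrier is counted from the separated molecules. The blind forecast that the trifluoroacetyl member would have the lower barrier holds: the barrier in electronic energy above the separated molecules at ωB97M-V/def2-TZVP//B3LYP-D3(BJ)/def2-SVP in the gas phase for the difluoromethyl member, 4.8 kcal/mol, is higher than that for the trifluoroacetyl member, -0.5 kcal/mol. For the size of the difference, the blind forecast of 8.0 kcal/mol for the gap by which the trifluoroacetyl member would lie below the other, both barriers taken in electronic energy above the separated molecules at ωB97M-V/def2-TZVP//B3LYP-D3(BJ)/def2-SVP in the gas phase, came out 2.7 kcal/mol too large. In the calculation, the barrier in electronic energy above the separated molecules at ωB97M-V/def2-TZVP//B3LYP-D3(BJ)/def2-SVP in the gas phase of the trifluoroacetyl member lies 5.3 kcal/mol below that of the difluoromethyl member.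

Let us now go to the transition states and take the bonds one at a time. The bond orders are of Wiberg's kind, in the IAO basis, at B3LYP-D3(BJ)/def2-SVP. The transition state of the trifluoroacetyl member is s-cis, with the carbonyl oxygen on the same side of its bond to C3 as the double bond C3-C6. The varied group stands on C3. The bond we ask about now is C5-C3. The share of its change in bond order that C5-C3 has made at the transition state of the trifluoroacetyl member, 12%, is smaller than that at the transition state of the difluoromethyl member, 21%. Across the double bond from C3 we find C6, and our next bond is C2-C6. The share of its change in bond order that C2-C6 has made at the transition state of the trifluoroacetyl member, 30%, is larger than that at the transition state of the difluoromethyl member, 23%.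

We read each member on its own as well. C2-C6 and C5-C3 are about equally far along at the transition state of the difluoromethyl member. In the other member, at the transition state of the trifluoroacetyl member, C5-C3 is less advanced than C2-C6. How evenly do the two bonds change? The synchronicity at the transition state of the difluoromethyl member, 0.96, is larger than that at the transition state of the trifluoroacetyl member, 0.57. And how far along is the step as a whole? The mean share of their change in bond order that the two forming bonds have made at the transition state of the difluoromethyl member, 22%, and that at the transition state of the trifluoroacetyl member, 21%, are about the same, and the transition state is early in both members.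

Where does the step end? The reaction energy in electronic energy between the separate, relaxed molecules of the two sides at ωB97M-V/def2-TZVP//B3LYP-D3(BJ)/def2-SVP in the gas phase for the trifluoroacetyl member, -72.8 kcal/mol, is higher than that for the difluoromethyl member, -78.4 kcal/mol. To close, we write up that the barrier in electronic energy above the separated molecules at B3LYP-D3(BJ)/def2-SVP in the gas phase for the trifluoroacetyl member, -5.2 kcal/mol, is lower than that for the difluoromethyl member, 0.6 kcal/mol.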